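`C[C:5](=[CH2:7])[C:3](F)=[CH2:4].COC[CH:6]=[O:2]`

C4-C6 has to form. C7-O2 has to form. C6-O2 drops to a single bond, C3-C5 rises to a double bond, and C4-C3 and C5-C7 each drop to a single bond. I write the step out with its labels: `C[C:5](=[CH2:7])[C:3](F)=[CH2:4].COC[CH:6]=[O:2]>>COC[C@H:6]1[CH2:4][C:3](F)=[C:5](C)[CH2:7][O:2]1`. C4 and C7 are the ends of the diene `[CH2:7]=[C:5](C)[C:3](=[CH2:4])F`. C6 and O2 are the carbonyl of the aldehyde. The new ring in the drawn product holds six atoms: O2, C6, C4, C3, C5 and C7.

Now the one change. The diene stays as it is. The aldehyde is `C[CH:6]=[O:2]` in one member and `COC[CH:6]=[O:2]` in the other. C6 carries a methyl group in the methyl member and a methoxymethyl group in the methoxymethyl member. C6 gains a bond in this step, so the change sits right on a reacting atom.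

What does the change do to the barrier? Does it touch C4-C6 alone, or C7-O2 as well? How evenly do the bonds change? Where does the step end?

I fix my terms for energies: energies are given in electronic energy at ωB97M-V/def2-TZVP//B3LYP-D3(BJ)/def2-SVP in the gas phase, unless something else is named, and a barrier is counted from the separated molecules. The members are compared by their exo transition states, and the endo ones are left out. Now the barrier. Going from the methyl member to the methoxymethyl member lowers the barrier in electronic energy above the separated molecules at ωB97M-V/def2-TZVP//B3LYP-D3(BJ)/def2-SVP in the gas phase by 2.5 kcal/mol, from 27.4 kcal/mol to 24.9 kcal/mol.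

I turn to each transition state, and one more convention comes in here: the bond orders are of Wiberg's kind, in the IAO basis and the charges are IAO charges, at B3LYP-D3(BJ)/def2-SVP. The group sits on C6. I start with C4-C6. O2 sits next to C6, and C7-O2 is the other new bond. Setting the members side by side, the two members are about the same in the mean share of their change in bond order that the two forming bonds have made, the charge on C4, the charge on C7 and the charge on C6, all at the transition state.

How do the two new bonds stand against each other in the methoxymethyl member? C4-C6 is further along than C7-O2 at the transition state of the methoxymethyl member. And how evenly do the bonds change in the pair? The synchronicity at the transition state of the methyl member, 0.85, is larger than that at the transition state of the methoxymethyl member, 0.76. Where on the path does the saddle point sit? The transition state is central in both members.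

Next the oxygen. O2 has to take up C7. What charge does it carry at the saddle point? The calculation places -0.46 e on O2 at the transition state of the methyl member and -0.48 e on O2 at the transition state of the methoxymethyl member.

Now the end of the step. The products are `CC1=C(F)C[C@H](C)OC1` and `COC[C@H]1CC(F)=C(C)CO1`. The reaction energy in electronic energy between the separate, relaxed molecules of the two sides at ωB97M-V/def2-TZVP//B3LYP-D3(BJ)/def2-SVP in the gas phase for the methyl member, -27.7 kcal/mol, is higher than that for the methoxymethyl member, -29.7 kcal/mol.

I take one last look at the two barriers. The barrier in electronic energy above the separated molecules at B3LYP-D3(BJ)/def2-SVP in the gas phase for the methyl member, 21.7 kcal/mol, is higher than that for the methoxymethyl member, 19.3 kcal/mol.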